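The bonds at stake in `FC(F)[N+:8]([CH-:5][CH:2]=[CH2:3])=[CH2:1]>>FC(F)[N:8]1[CH:5]=[CH:2][CH2:3][CH2:1]1` are C1-C3, which is made, and C5-C2, N8-C1 and C2-C3, which change order. The step drawn here, read from left to right, is a 1,5-electrocyclisation of a C-vinyl azomethine ylide.

The reactant is an open chain of five atoms, C1, N8, C5, C2 and C3, in that sequence. C1 is a methylene end, joined to N8 by a double bond. N8 carries the formal positive charge and, as its third substituent, a difluoromethyl group, whose carbon bears two fluorine atoms and one hydrogen. C5 carries the formal negative charge and one hydrogen, and it is linked by single bonds to N8 and to C2. C2 bears one hydrogen and is joined by a double bond to C3, the other methylene end of the chain. The two ends of the chain, C1 and C3, are the atoms that meet. Each bears two hydrogens and no substituent, and C5 and C2 bear one hydrogen each, so the difluoromethyl group on N8 is the one substituent in the molecule.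

C1-C3 forms and closes the chain. N8-C1 drops to a single bond, C2-C3 drops to a single bond, and C5-C2 rises to a double bond. The product is a neutral five-membered ring with C5-C2 as its one double bond, C1 and C3 as adjacent methylene groups, and the difluoromethyl group on N8.

Counted from the reactant at its lowest located minimum: electronic energies, gas phase, geometries from B3LYP-D3(BJ)/def2-SVP throughout. This step's barrier is 8.3 kcal/mol at M06-2X/def2-TZVP and 6.7 kcal/mol at ωB97M-V/def2-TZVP: it moves by -1.6 kcal/mol. Among the 93 steps of its class computed alike the median move is -1.6 kcal/mol; between -2.4 kcal/mol and -1.4 kcal/mol lie eight of ten: this step lies inside that span. The barrier at M06-2X/def2-TZVP with the class's median added came within 0.8 kcal/mol of the barrier at ωB97M-V/def2-TZVP in eight of ten or more of these steps: allow for as much on a next step of the class. For this step too the sum came within the allowance: 6.7 kcal/mol, 0.0 kcal/mol from its barrier at ωB97M-V/def2-TZVP; taken as it is, the barrier at M06-2X/def2-TZVP misses that at ωB97M-V/def2-TZVP by 1.6 kcal/mol; this step is one of the 93 steps counted.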